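How far along its path does the saddle point of this step lie, and where does that stand among the other steps of its class?

Start with the groups at the reacting atoms, which the drawing gives directly: `C/[N:1]=[N+:6](\C)[N-:3]C(=O)C(F)(F)F.CC[C:4]#[C:8]C>>CC[C:4]1=[C:8](C)[N:1](C)[N:6](C)[N:3]1C(=O)C(F)(F)F`. N1 bears a methyl group, N6 bears a methyl group too, N3 bears a trifluoroacetyl group, C4 bears an ethyl group and C8 bears a methyl group.

The step drawn here, read from left to right, is a 1,3-dipolar cycloaddition of an azimine to an alkyne.

Now take the two molecules one at a time. The azimine `C/[N:1]=[N+:6](\C)[N-:3]C(=O)C(F)(F)F` is an open chain of three nitrogen atoms, N1, N6 and N3, in that order. N1 is tied to N6 by a double bond, and N6 is tied to N3 by a single bond. As drawn, N6 carries the formal positive charge and N3 the formal negative charge, so the two charges sit on neighbouring atoms. Next to N3 stands the carbonyl carbon of the trifluoroacetyl group, and that carbon carries the carbonyl oxygen and the trifluoromethyl group. The alkyne `C[C:8]#[C:4]CC` has its triple bond between C4 and C8, and its two ends differ as drawn: an ethyl group at C4, a methyl group at C8.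

Which bonds change? Two bonds form, N1-C8 and N3-C4. So each end of the nitrogen chain takes up one alkyne carbon: N1 takes C8 with its methyl group, and N3 takes C4 with its ethyl group. No bond breaks as drawn. In the same step N1-N6 drops to a single bond and C8-C4 drops to a double bond.

The product `CC[C:4]1=[C:8](C)[N:1](C)[N:6](C)[N:3]1C(=O)C(F)(F)F` holds a ring of five atoms as drawn. Going round it, the order is C4, C8, N1, N6, N3 and back to C4, with a double bond between C4 and C8 and single bonds everywhere else in the ring. Every group stays on the atom that bore it in the starting molecules, and the drawing of the product carries no formal charges. At the saddle point the reacting atoms N1, N6, N3, C4 and C8 form a ring of five atoms.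

A bond's progress is the share made of its change in Wiberg bond order from end to end of the path; the energies, electronic, in the gas phase, at B3LYP-D3(BJ)/def2-SVP, count from the complex of the two partners. This step's barrier is 14.6 kcal/mol and its reaction energy -48.3 kcal/mol. The saddle point has N1-C8 at 2.15 Å (bond order 0.34) and N3-C4 at 2.20 Å (bond order 0.28). 30%: so far, on the mean, the two forming bonds have come at the saddle point; over 158 steps of the class, computed alike, the median is 30%, and the middle eight tenths run from 28% to 32%: this step lies inside that span. These steps split at their median reaction energy, -51.5 kcal/mol: the more downhill half has its saddle points at a median of 29%, the other half at 30%: within a point of each other: in this class the two halves do not part; this step is of the less downhill half. Over 87 classes computed alike the classes' saddle points lie at a median of 27% in the most downhill third of the classes, by their median reaction energies (-107.9 kcal/mol to -31.5 kcal/mol), of 39% in the middle third and of 51% in the third at the uphill end (-9.5 kcal/mol to +39.7 kcal/mol); this step's class, at -51.5 kcal/mol, stands in the first third; for related steps textbooks know this direction, the more downhill the earlier the saddle point, as the Hammond postulate. Within 2 points of the median of this step's class: there lie eight of ten or more of its steps, and so much a next step of the class has to allow for.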